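`CO[C:1](=[CH2:5])[CH2:6][N+:3](C)(C)[CH-:8][C:9](=O)OC`

A: One bond has to form and one has to break: C5-C8 forms and C6-N3 breaks. The reaction as drawn is `CO[C:1](=[CH2:5])[CH2:6][N+:3](C)(C)[CH-:8][C:9](=O)OC>>CO[C:1]([CH2:5][C@H:8]([N:3](C)C)[C:9](=O)OC)=[CH2:6]`.

B: Read me the atoms on the left.

A: N3 carries the positive charge and two methyl groups. C8 stands next to N3, carries the negative charge and is joined through C9 to the ester group. C6 is the methylene carbon between N3 and C1. C1 bears the methoxy group and a double bond to the methylene end C5.

B: And on the right?

A: C8 holds the uncharged nitrogen N3, the ester group and the new bond to C5. C1-C6 rises to a double bond, and C5-C1 drops to a single bond.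

B: So the three carbons C5, C1 and C6 stay joined, the methoxy group stays on C1, and N3 keeps both methyl groups.

A: Yes, and N3 stays bonded to C8. The step drawn here, read from left to right, is a [2,3]-sigmatropic rearrangement of an allylic sulfonium or ammonium ylide.

B: Two things are open: where the transition state lies, and whether the two bonds change together or one after the other. Give me the setting for the numbers.

A: Throughout, the setting, unless another is named: electronic energy, B3LYP-D3(BJ)/def2-SVP, the gas phase, with a barrier measured from the minimum at the reactant end of the path. Charges are IAO charges and bond orders are Wiberg bond orders in the IAO basis.

B: Where does the transition state lie?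

A: The transition state is reached at 17% of the stretch of the path in which the bonds change. At that point, look at C5-C8 and C6-N3. 17% into the stretch of the path in which the bonds change, the electronic energy at B3LYP-D3(BJ)/def2-SVP in the gas phase stands at 5.8 kcal/mol above the minimum at the reactant end of the path; C5-C8 is 2.99 Å long (bond order 0.08), C6-N3 is 1.96 Å long (0.50).

B: How high is the climb to it?

A: The saddle point stands at a 5.8 kcal/mol barrier above the minimum at the reactant end of the path, in electronic energy at B3LYP-D3(BJ)/def2-SVP in the gas phase. Beside it stands a 13.9 kcal/mol barrier above the minimum at the reactant end of the path, in electronic energy at ωB97M-V/def2-TZVP//B3LYP-D3(BJ)/def2-SVP in the gas phase.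

B: How far have the bond changes come at the transition state?

A: Judged by how far the bond changes have come at the transition state, 25% on average (under 40% early, over 60% late), the transition state is early; the per cent of the stretch says where it lies on the way, which is another measure.

B: Which of the two bonds has come further there?

A: At the transition state, C5-C8 is less advanced than C6-N3.

B: Do the two bonds change together or one after the other?

A: Along the path C6-N3 changes before C5-C8. C6-N3 has made half of its change by 21% of the stretch of the path in which the bonds change, and C5-C8 has made half of its change by 70% of that stretch. The path runs in one stage.

B: Now look at C5-C8 and C6-N3 again.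

A: 98% into the stretch of the path in which the bonds change, the electronic energy at B3LYP-D3(BJ)/def2-SVP in the gas phase stands at 20.1 kcal/mol below the minimum at the reactant end of the path; C5-C8 is 1.65 Å long (bond order 0.86), C6-N3 is 2.84 Å long (0.01). At 98% of that stretch the path is not yet at its end: the energy there lies 13.2 kcal/mol above the minimum at the product end of the path. For the whole step the calculation finds a reaction energy that comes to -33.3 kcal/mol between the minima at the two ends of the path, in electronic energy at B3LYP-D3(BJ)/def2-SVP in the gas phase.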